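The question is which bonds change in `COCc1ccc(-[c:4]2[n:7][n:2][n:6](C)[n:1]2)cc1>>COCc1ccc([C:4]#[N+:1][N-:6]C)cc1.[N:7]#[N:2]`, and how high the barrier of this step is.

Two bonds have to be broken, C4-N7 and N6-N2, and no bond has to be made between atoms that start apart. C4-N1 and N2-N7 stay in place, and both are drawn as triple bonds on the product side.

The reactant `COCc1ccc(-[c:4]2[n:7][n:2][n:6](C)[n:1]2)cc1` holds a five-membered ring of one carbon and four nitrogens, which reads C4, N7, N2, N6, N1 on the way round. C4 carries an aryl ring, and the methoxymethyl group stands para to that link. N6 carries the methyl group.

Now count the neighbours atom by atom. N7 starts with C4 and N2 as neighbours and ends with N2 alone. N2 starts with N7 and N6 and ends with N7 alone. The two breaking bonds therefore lie at the two ends of the N2-N7 unit, and that unit leaves as dinitrogen, `N#N`.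

The three remaining ring atoms stay joined as an open chain, C4 to N1 to N6. C4 keeps its aryl ring and has N1 as its one nitrogen neighbour. N1 stays bonded to both C4 and N6. N6 keeps its methyl group and has N1 as its one nitrogen neighbour. This chain is the nitrile imine `C[N-:6][N+:1]#[C:4]c1ccc(COC)cc1`, drawn with a formal positive charge on N1 and a formal negative charge on N6, so that it is neutral overall, as the reactant is. The aryl ring, the methoxymethyl group and the methyl group take no part in the bonds that change.

No structure was relaxed in a solvent: each number there rests on single points at the gas-phase geometries and is set against the gas phase; energies are electronic, at B3LYP-D3(BJ)/def2-SVP, the barrier counted from the minimum at the reactant end of the path; 0.5 kcal/mol or less counts as about the same.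

The calculation finds a barrier of 44.0 kcal/mol in the gas phase.

With the conductor-like model, acetonitrile raises the barrier by 3.3 kcal/mol; toluene raises it by 1.9 kcal/mol.

With SMD, acetonitrile raises the barrier by 4.4 kcal/mol; toluene raises it by 2.8 kcal/mol.

For acetonitrile SMD leaves the barrier 1.1 kcal/mol above the conductor-like model's, the larger of the two gaps between the models.

Charges are IAO charges.

The labelled atoms are C4, N1, N2, N6 and N7, the ring atoms of the reactant as drawn; C4-N7 and N6-N2 break, and C4-N1 and N2-N7 gain bond order.

The labelled atoms bear 0.50 e less charge, whatever its sign, at the transition state than at the reactant end of the path.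

Of every 100 steps computed alike whose labelled atoms bear over 0.10 e less charge, signs aside, at the transition state, acetonitrile in the conductor-like model lowers the barrier in 31, leaves it about the same in 35 and raises it in 34: this step is one of the 34 with the higher barrier; in SMD acetonitrile raises this step's barrier.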